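The forecaster saw the structures, the bonds that change, the level, the medium and the question asked, and it saw no number of the calculation. The reaction as drawn is `C[CH:2]=[N+:3]=[N-:6].C/[CH:1]=[CH:7]/C1CCC1>>C[C@@H:2]1[N:3]=[N:6][C@@H:7](C2CCC2)[C@@H:1]1C`. The step drawn here, read from left to right, is a 1,3-dipolar cycloaddition of a diazo compound to an alkene. Partner A is `C[CH:2]=[N+:3]=[N-:6]`, which bears C2, N3 and N6, and partner B is `C/[CH:1]=[CH:7]/C1CCC1`, which bears C1 and C7. In partner A, the chain runs from C2 through N3 to N6, and C2 carries a methyl group. Partner B is a trans alkene with a methyl group on C1 and a cyclobutyl group on C7. Two bonds form, C2-C1 and N6-C7. C2-N3 drops to a single bond, and C1-C7 drops to a single bond. The product is a five-membered ring with a nitrogen-nitrogen double bond, and each substituent stays on its original carbon.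

The forecaster reasoned that the carbon end of the dipole would be the more electron-rich terminus, so that C2-C1 would be the shorter forming bond at the transition state. The forecaster argued that the cyclobutyl group on C7 would be larger than the methyl group on C1, and that it would keep N6 at a longer distance from C7. The forecaster judged that an alkene bearing only alkyl groups would offer the dipole no electronic complementarity. It reasoned that the trans arrangement would add a further cost to the approach. The forecaster assumed that the complex of the two partners would lie below the separated molecules, and it reasoned that the barrier should be counted from that complex. The forecaster pictured a strongly exothermic step with both forming bonds still long at the transition state, and it concluded that the transition state should be early.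

What does the saddle point look like? The calculation finds a structure with a single imaginary frequency of 449i cm-1, and the path runs in one stage. The optimised structure has C2-C1 measuring 2.27 Å at the transition state, and the forecast of 2.22 Å for C2-C1 is 0.05 Å shorter than the calculated value and counts as a hit. The other forming bond appears as N6-C7 measuring 2.28 Å. The forecast of 2.50 Å for N6-C7 is 0.22 Å longer than the calculated value. The path ends with C2-C1 measuring 1.55 Å at the product end of the path and N6-C7 measuring 1.49 Å. Within the imaginary mode, C2-C1 makes up 63% of the stretching of the two forming bonds in the imaginary mode, while N6-C7 makes up 37% of the stretching of the two forming bonds in the imaginary mode.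

By bond order is meant the Wiberg bond order in the IAO basis, by charge the IAO charge, at B3LYP-D3(BJ)/def2-SVP. How far have the bonds come? The two forming bonds show a bond order of 0.34 for C2-C1 at the transition state and a bond order of 0.29 for N6-C7. The bonds of the two partners stand at a bond order of 1.27 for C2-N3, a bond order of 1.55 for C1-C7 and a bond order of 2.26 for N3-N6. C2-C1 has covered 35% of the way to its product bond order, and N6-C7 has covered 30% of the way to its product bond order. On average the two forming bonds stand at 33% of their change in bond order. The blind forecast that the transition state would be early holds: the transition state is early.

How much charge passes between the partners? On the diazo side, partner A has given up 0.06 e of charge at the transition state, and on the alkene side, partner B has taken up 0.06 e of charge at the transition state. The frontier orbitals of the first molecule are the HOMO of partner A at -5.7 eV at B3LYP-D3(BJ)/def2-SVP and the LUMO of partner A at -1.2 eV at B3LYP-D3(BJ)/def2-SVP. Those of the second are the HOMO of partner B at -6.5 eV at B3LYP-D3(BJ)/def2-SVP and the LUMO of partner B at 0.5 eV at B3LYP-D3(BJ)/def2-SVP. Across the two possible pairings, the gap from the HOMO of partner A to the LUMO of partner B at B3LYP-D3(BJ)/def2-SVP, 6.2 eV, is larger than the gap from the HOMO of partner B to the LUMO of partner A at B3LYP-D3(BJ)/def2-SVP, 5.3 eV.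

What does the climb cost? Here the level is PBE0-D3(BJ)/def2-TZVP//B3LYP-D3(BJ)/def2-SVP in the gas phase, energies are told in electronic energy and a barrier is measured from the complex of the two partners, save where something else is named. The cost of reshaping the two molecules comes first in the account, and the electronic distortion energy of partner A at B3LYP-D3(BJ)/def2-SVP in the gas phase, 19.2 kcal/mol, is larger than that of partner B, 8.8 kcal/mol. Against this cost stands an electronic interaction energy of -15.1 kcal/mol between the two distorted partners at the transition state at B3LYP-D3(BJ)/def2-SVP in the gas phase. The 19.2 kcal/mol of electronic energy to distort partner A, the 8.8 kcal/mol of electronic energy to distort partner B and the electronic interaction energy of -15.1 kcal/mol between them add up to the barrier of 12.9 kcal/mol in electronic energy above the separated molecules at B3LYP-D3(BJ)/def2-SVP in the gas phase. For the step as a whole, the calculation gives a -36.4 kcal/mol reaction energy in electronic energy between the minima at the two ends of the path at PBE0-D3(BJ)/def2-TZVP//B3LYP-D3(BJ)/def2-SVP in the gas phase. The climb to the saddle point is a barrier that comes to 17.7 kcal/mol in electronic energy above the complex of the two partners at PBE0-D3(BJ)/def2-TZVP//B3LYP-D3(BJ)/def2-SVP in the gas phase. The blind forecast of 19.0 kcal/mol for the barrier in electronic energy above the complex of the two partners at PBE0-D3(BJ)/def2-TZVP//B3LYP-D3(BJ)/def2-SVP in the gas phase lies 1.3 kcal/mol over the calculated value and counts as a hit.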